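Let us put the step on the board, with its reacting atoms numbered: `COC(=O)C[C:1]1=[CH:3][CH2:2][C:9]1=O>>COC(=O)C[C:1]([CH:3]=[CH2:2])=[C:9]=O`.

The forecaster thought that the four-membered ring would gain by opening, and that the ketene on the right would cost energy of its own, so the step should come out somewhat uphill. Before we follow that thought any further, we read the drawing together. On the left stands a ring of four carbons. C9 carries the carbonyl oxygen, C1 and C3 share the ring double bond, and C1 carries a methylene that leads to the ester group. Going to the right, C9-C2 breaks, C3-C2 rises to a double bond, C9-C1 rises to a double bond and C1-C3 drops to a single bond. As drawn, from left to right, this step is an electrocyclic ring opening of a cyclobutenone to a vinylketene.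

Now we return to the forecaster and take the barrier. The forecaster reasoned that the carbonyl at C9 would let the oxygen lone pair assist as the bond stretches, and that this would put the barrier somewhat below that of the same ring without a carbonyl. The chain on C1 was thought to be saturated and out of conjugation with the ring double bond, so it should shift the barrier only slightly. The forecaster concluded with a single figure for the barrier from these considerations. At the transition state C9-C2 should be stretched beyond a normal single bond but not yet severed, and the ring should be only partly twisted. The forecaster reasoned that much geometric reorganisation would still lie ahead once the bond had parted, and it concluded that the transition state would be central.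

Let us leave all of that standing on the left of the board and turn to the calculation. The path runs in one stage, with a single imaginary frequency of 674i cm-1 at the saddle point.

How long is the breaking bond there? We start from C9-C2 measuring 1.56 Å at the reactant end of the path and arrive at C9-C2 measuring 2.10 Å at the transition state. The forecast of 2.10 Å for C9-C2 came out exactly right, which counts as a hit.

How far has each bond come at that point? By bond order is meant the Wiberg bond order in the IAO basis, by charge the IAO charge, at B3LYP-D3(BJ)/def2-SVP. The breaking bond shows a bond order of 0.44 for C9-C2 at the transition state. The three other bonds stand at a bond order of 1.30 for C9-C1, a bond order of 1.36 for C3-C2 and a bond order of 1.41 for C1-C3. C9-C2 stands at 56% of its change in bond order. The blind forecast that the transition state would be central holds: this is a central transition state.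

Charges at the two ends of the breaking bond come next on the board. The carbonyl carbon shows a charge of 0.38 e on C9 at the reactant end of the path and a charge of 0.39 e on C9 at the transition state. The methylene carbon shows a charge of -0.30 e on C2 at the reactant end of the path and a charge of -0.37 e on C2 at the transition state.

Now we come to the height of the climb. The level is ωB97X-D/def2-SVP//B3LYP-D3(BJ)/def2-SVP in the gas phase and the energies are given in electronic energy, unless something else is named; a barrier is counted from the reactant at its lowest located minimum. We begin by surrounding the molecule with a continuum. Going from the gas phase to a conductor-like polarizable continuum model of toluene at B3LYP-D3(BJ)/def2-SVP, in electronic energy, moves the barrier, counted from the reactant at its lowest located minimum, by 0.2 kcal/mol, which counts as about the same. Next, going from the gas phase to a conductor-like polarizable continuum model of acetonitrile at B3LYP-D3(BJ)/def2-SVP, in electronic energy, moves the barrier, counted from the reactant at its lowest located minimum, by 0.3 kcal/mol, which counts as about the same. Then, going from the gas phase to the SMD (solvation model based on density) continuum model of toluene at B3LYP-D3(BJ)/def2-SVP, in electronic energy, raises the barrier, counted from the reactant at its lowest located minimum, by 1.2 kcal/mol. Last on the board comes the choice of method. Keeping the structures of the saddle point and of the minima on both sides as B3LYP-D3(BJ)/def2-SVP gave them, the barrier in electronic energy above the reactant at its lowest located minimum in the gas phase is 27.8 kcal/mol at B3LYP-D3(BJ)/def2-SVP, 29.1 kcal/mol at B3LYP/6-31G(d), 26.3 kcal/mol at B3LYP-D3(BJ)/def2-TZVP, 31.4 kcal/mol at ωB97X-D/def2-TZVP and 32.9 kcal/mol at ωB97X-D/def2-SVP. The blind forecast of 32.0 kcal/mol for the barrier in electronic energy above the reactant at its lowest located minimum at ωB97X-D/def2-SVP//B3LYP-D3(BJ)/def2-SVP in the gas phase came out 0.9 kcal/mol too low, which counts as a hit.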